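`CC[N+:1](=[CH2:3])[C-:8](C#N)[C:4](C(C)C)=[O:6]`

The reactant can be read atom by atom. N1 carries a formal positive charge and an ethyl group, and it is double-bonded to C3, a methylene end. Next to it stands C8, with a formal negative charge and a cyano group. C8 is also joined to C4, a carbonyl carbon that bears an isopropyl group and the oxygen O6. The chain C3, N1, C8, C4, O6 thus has a methylene carbon at one end and a carbonyl oxygen at the other. The reaction as drawn is `CC[N+:1](=[CH2:3])[C-:8](C#N)[C:4](C(C)C)=[O:6]>>CC[N:1]1[CH2:3][O:6][C:4](C(C)C)=[C:8]1C#N`. As drawn, from left to right, this step is a ring closure of an acyl azomethine ylide to a 4-oxazoline.

Set side by side, the two structures ask for one new bond: C3-O6 forms, joining the two ends of that chain. No bond breaks as drawn. N1-C3 drops to a single bond, C4-O6 drops to a single bond, and C8-C4 rises to a double bond. The formal charges on N1 and C8 are gone on the product side. The product holds a five-membered ring with one nitrogen and one oxygen, and the double bond of that ring carries the isopropyl group at one end and the cyano group at the other. N1 keeps its ethyl group, and the cyano group stays on C8.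

The structures leave open where along the path the saddle point falls, how high it stands, and how far the bond change has come there. For the discussion of these matters, energies are given in electronic energy at B3LYP-D3(BJ)/def2-SVP in the gas phase and a barrier is counted from the minimum at the reactant end of the path, unless something else is named. Bond orders are Wiberg bond orders in the IAO basis. The path runs in one stage.

The bond to look at along the path is C3-O6, the new bond between the two ends of the chain. Once 1% of the stretch of the path in which the bonds change lies behind, the electronic energy at B3LYP-D3(BJ)/def2-SVP in the gas phase has come to 5.6 kcal/mol above the minimum at the reactant end of the path; C3-O6 measures 2.43 Å (bond order 0.14).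

Where does the transition state lie? The transition state is reached at 48% of the stretch of the path in which the bonds change. How high does it stand? The calculation finds a barrier of 8.1 kcal/mol in electronic energy above the minimum at the reactant end of the path at B3LYP-D3(BJ)/def2-SVP in the gas phase. A second calculation gives a barrier of 6.3 kcal/mol in electronic energy above the minimum at the reactant end of the path at ωB97M-V/def2-TZVP//B3LYP-D3(BJ)/def2-SVP in the gas phase.

How far has the bond change come there? Judged by how far the bond change has come at the transition state, 35% (under 40% early, over 60% late), the transition state is early; the per cent of the stretch says where it lies on the way, which is another measure. Again C3-O6 is the bond to look at: once 48% of the stretch of the path in which the bonds change lies behind, the electronic energy at B3LYP-D3(BJ)/def2-SVP in the gas phase has come to 8.1 kcal/mol above the minimum at the reactant end of the path; C3-O6 measures 2.01 Å (bond order 0.38).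

At 48% of that stretch the path is not yet at its end: the energy there lies 12.0 kcal/mol above the minimum at the product end of the path. The step has a reaction energy of -3.9 kcal/mol in electronic energy between the minima at the two ends of the path at B3LYP-D3(BJ)/def2-SVP in the gas phase.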